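Groups at the reacting atoms, as drawn in `C[C:7]#[N+:5][S-:2].C/[N:8]=[CH:4]/CC(F)F>>C[C:7]1=[N:5][S:2][N:8](C)[C@H:4]1CC(F)F`: C7 carries a methyl group, N8 carries a methyl group, and C4 carries one hydrogen plus a methylene that leads on to a carbon bearing two fluorines and a hydrogen. S2 is the end atom of its chain, bound to N5 alone.

The step drawn here, read from left to right, is a 1,3-dipolar cycloaddition of a nitrile sulfide to an imine. This way round is one of two ways in which these two partners could add; calculation alone does not settle which way such partners take in an experiment.

Left side: the nitrile sulfide is the three-atom chain C7, N5, S2, with C7-N5 drawn as a triple bond, a formal plus on N5 and a formal minus on S2. The imine has C4-N8 drawn as a double bond. Right side: one molecule with no formal charges, built around a five-membered ring. Two new bonds appear there: C7-C4 forms, and S2-N8 forms. No bond breaks as drawn. C7-N5 is drawn as a double bond on the product side, and C4-N8 drops to a single bond. N8 now has three single bonds, to its methyl group, C4 and S2. C4 has become a stereocentre, with four different groups on it, and the product is drawn as one configuration there.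

The comparison is of electronic energies in the gas phase; one set of geometries, optimised at B3LYP-D3(BJ)/def2-SVP, serves both levels; by reaction energy is meant the difference between the separate, relaxed molecules of the two sides. This step's reaction energy is -31.9 kcal/mol at M06-2X/def2-TZVP and -37.4 kcal/mol at ωB97M-V/def2-TZVP; the shift is -5.5 kcal/mol. Among the 69 steps counted for this class, shifts run from -5.3 kcal/mol to -3.7 kcal/mol in eight cases of ten, with a median of -4.5 kcal/mol; not among those counted, this step lies under that span. For a further step in this class, take 4.5 kcal/mol off its reaction energy at M06-2X/def2-TZVP to estimate the one at ωB97M-V/def2-TZVP, allowing 0.8 kcal/mol (how far that span reaches from its median); it is the shift's spread that the margin measures: how near either level comes to the true value is another matter. Applied to this step, the rule turns -31.9 kcal/mol into -36.4 kcal/mol (less 4.5 kcal/mol), against -37.4 kcal/mol at ωB97M-V/def2-TZVP; the difference, 1.0 kcal/mol, is outside the margin.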